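Question: by which of four ways can the aldehyde `O=CC(F)(F)F` add across the diene `C/C=C/C=C/C#N`, and how high is each barrier?

Start with the groups on the reacting atoms, read from the labelled structures `C/[CH:4]=[CH:7]/[CH:8]=[CH:9]/C#N` and `FC(F)(F)[CH:2]=[O:6]`. The diene end C4 bears a methyl group. The other diene end, C9, bears a cyano group. The carbonyl carbon C2 bears the trifluoromethyl group and is doubly bonded to O6.

The fork has two branches of two paths each. On path 3 and path 4, C9-C2 forms and C4-O6 forms. On path 1 and path 2, C4-C2 forms and C9-O6 forms. On every path the reacting atoms form a ring of six atoms at the transition state. Path 3 and path 1 are endo; path 4 and path 2 are exo. The products are `C[C@@H]1C=C[C@H](C#N)[C@H](C(F)(F)F)O1` from path 3, `C[C@H]1C=C[C@@H](C#N)O[C@@H]1C(F)(F)F` from path 2, `C[C@H]1C=C[C@@H](C#N)[C@H](C(F)(F)F)O1` from path 4 and `C[C@H]1C=C[C@@H](C#N)O[C@H]1C(F)(F)F` from path 1.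

The forecaster reasoned that the three fluorines make the carbonyl carbon strongly electrophilic. It reasoned that the cyano group drains its own diene end, while the methyl group was thought to enrich the other end, but this has the polarity backwards: the cyano group makes the far, methyl-bearing end the electron-poor one. From its mistaken premise, the forecaster expected that the carbonyl carbon would bond best to the methyl-bearing end, and that paths 1 and 2 should have barriers below those of paths 3 and 4. Within each pair the exo arrangement was expected to be the easier one. The forecaster judged that the order should be path 2, path 1, path 4, path 3.

For the energies, what follows is electronic energy at ωB97M-V/def2-TZVP on geometries from B3LYP-D3(BJ)/def2-SVP in the gas phase wherever nothing else is named, with each barrier counted from the separated molecules. On the ranking: the blind forecast that the barriers would rise in the order path 2, path 1, path 4 and path 3 does not hold: in rising order of the barrier in electronic energy above the separated molecules at ωB97M-V/def2-TZVP//B3LYP-D3(BJ)/def2-SVP in the gas phase: path 3, 17.6 kcal/mol, and path 4, 17.7 kcal/mol, about the same; path 1, 22.3 kcal/mol; path 2, 24.6 kcal/mol.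

Now each saddle point in turn. The optimised structure has lengths of 2.06 Å for C9-C2 and 2.03 Å for C4-O6 at the transition state of path 3, and the transition state of path 3 is central. Path 2 shows lengths of 2.06 Å for C4-C2 and 2.02 Å for C9-O6 at the transition state of path 2, and the transition state of path 2 is central. Path 4 comes to lengths of 2.13 Å for C9-C2 and 2.01 Å for C4-O6 at the transition state of path 4, and the transition state of path 4 is early. Path 1 has lengths of 1.96 Å for C4-C2 and 2.08 Å for C9-O6 at the transition state of path 1, and the transition state of path 1 is central.

For the charges, the bond orders are of Wiberg's kind, in the IAO basis and the charges are IAO charges, at B3LYP-D3(BJ)/def2-SVP. On the cyano-bearing carbon the calculation finds C9 with a charge of -0.20 e at the transition state of path 3 and C9 with a charge of -0.04 e at the transition state of path 2. The methyl-bearing carbon appears as C4 with a charge of 0.06 e at the transition state of path 3 and as C4 with a charge of -0.12 e at the transition state of path 2.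

Between the two regiochemistries, the barrier in electronic energy above the separated molecules at ωB97M-V/def2-TZVP//B3LYP-D3(BJ)/def2-SVP in the gas phase of path 3 lies 7.0 kcal/mol below that of path 2. Between the two endo paths, the barrier in electronic energy above the separated molecules at ωB97M-V/def2-TZVP//B3LYP-D3(BJ)/def2-SVP in the gas phase of path 1 lies 4.7 kcal/mol above that of path 3. For the two paths that form C9-C2, the barrier in electronic energy above the separated molecules at ωB97M-V/def2-TZVP//B3LYP-D3(BJ)/def2-SVP in the gas phase of path 4 and that of path 3 lie 0.1 kcal/mol apart, which counts as about the same. In the computed barriers, path 3 and path 4 lie too close to name a winner.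

The products' side is given by the calculation in rising order of the reaction energy in electronic energy between the separate, relaxed molecules of the two sides at ωB97M-V/def2-TZVP//B3LYP-D3(BJ)/def2-SVP in the gas phase: path 4, -29.6 kcal/mol, and path 3, -29.5 kcal/mol, about the same; path 2, -27.5 kcal/mol; path 1, -25.8 kcal/mol. Does the reaction energy go along with the barrier here? Among the four paths, in four of the five pairs that differ in both, the lower barrier in electronic energy above the separated molecules at ωB97M-V/def2-TZVP//B3LYP-D3(BJ)/def2-SVP in the gas phase goes with the lower reaction energy between the separate, relaxed molecules of the two sides, in the other one with the higher.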